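`C=CC[N+:4](=[CH2:5])[O-:3].COC(=O)[CH:2]=[CH2:6]`

Look at the ring of atoms in which the bonds change: five of them, O3, N4 and C5 from one partner, C6 and C2 from the other. The three-atom partner is `C=CC[N+:4](=[CH2:5])[O-:3]`. In it N4 carries a formal positive charge and an allyl group, O3 carries the formal negative charge, and C5 is a methylene end drawn with a double bond to N4. The two-atom partner is `COC(=O)[CH:2]=[CH2:6]`, where C2 bears the methyl ester group and C6 is the unsubstituted methylene end of the alkene.

What has to happen to reach `C=CC[N:4]1[CH2:5][CH2:6][C@@H:2](C(=O)OC)[O:3]1`? C5-C6 forms and O3-C2 forms, and that closes the ring. C5-N4 drops to a single bond, and C6-C2 drops to a single bond. The product is a saturated ring of five atoms with the ester on the carbon next to oxygen. The transition state studied here is the exo one, with the acrylate s-cis.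

Now the open questions. How high is the climb? Where on the path does the transition state lie? And how do the two new bonds stand relative to each other when you get there?

You need two conventions before you walk the path. For the energies, what follows is electronic energy at B3LYP-D3(BJ)/def2-SVP in the gas phase wherever nothing else is named, with each barrier counted from the complex of the two partners. For the bonds, the bond orders are of Wiberg's kind, in the IAO basis.

Start at the reactant end and look at the two gaps that must close, carbon to carbon and oxygen to carbon: at 2% of the stretch of the path in which the bonds change the electronic energy at B3LYP-D3(BJ)/def2-SVP in the gas phase is 2.8 kcal/mol above the complex of the two partners, with C5-C6 at 2.69 Å (bond order 0.08), O3-C2 at 2.58 Å (0.06).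

Does the path pause anywhere between here and the product? In the calculation, the path runs in one stage.

So there is a single summit to find. Where is it? On this path the transition state comes at 44% of the stretch of the path in which the bonds change. By the bonds themselves, judged by how far the bond changes have come, the transition state is early. And the two new bonds at that summit? Computed bond orders say that at the transition state, O3-C2 is less advanced than C5-C6.

How high is the summit? The climb on the path's own surface is a barrier in electronic energy above the complex of the two partners at B3LYP-D3(BJ)/def2-SVP in the gas phase that comes to 9.8 kcal/mol. A single-point energy on the same geometries yields a barrier in electronic energy above the complex of the two partners at ωB97M-V/def2-TZVP//B3LYP-D3(BJ)/def2-SVP in the gas phase that comes to 13.3 kcal/mol.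

Step just past the top now, and keep your eye on the same two gaps, with their lengths and their bond orders side by side: at 49% of the stretch of the path in which the bonds change the electronic energy at B3LYP-D3(BJ)/def2-SVP in the gas phase is 9.4 kcal/mol above the complex of the two partners, with C5-C6 at 1.96 Å (bond order 0.56), O3-C2 at 2.23 Å (0.33).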